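Exam question: for the step `C[N+:7](C)([CH2:8][CH3:5])[CH-:9][c:2]1ccc(C#N)cc1>>[CH2:5]=[CH2:8].C[N:7](C)[CH2:9][c:2]1ccc(C#N)cc1`, what barrier does each level of theory give when all the levels share one set of optimised geometries?

One bond forms and two break: H5-C9 forms, H5-C5 breaks and C8-N7 breaks. The reactant is `[CH3:5][CH2:8][N+:7](C)(C)[CH-:9][c:2]1ccc(C#N)cc1`. N7 carries the formal positive charge and is bonded to two methyl groups, to C8 of the ethyl group and to C9. C9 carries the formal negative charge and is bonded to the ring carbon C2, and the benzene ring bears a cyano group para to C2. H5 is bonded to C5, the terminal carbon of the ethyl group, and has to pass from C5 to C9. With H5 and N7 gone from the ethyl group, C5-C8 rises to a double bond, and this gives `[CH2:5]=[CH2:8]`. N7 keeps its two methyl groups and C9, and C9 now holds the former H5 in the amine `CN(C)Cc1ccc(C#N)cc1`. Both products are neutral.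

As drawn, from left to right, this step is an alpha',beta elimination of a free ammonium ylide over five centres, the ylide carbon taking the beta hydrogen, giving an alkene and a tertiary amine.

The saddle point and the minima on both sides were optimised at B3LYP-D3(BJ)/def2-SVP in the gas phase. Every other level in this answer is a single point on those geometries. Three questions are open. How high is the barrier at each level? What reaction energy does each level give? How far does each single point stand from the barrier of the optimisation itself?

Energies are given in electronic energy at B3LYP-D3(BJ)/def2-SVP in the gas phase, unless something else is named, and a barrier is counted from the reactant at its lowest located minimum. The optimisation itself leads to a barrier in electronic energy above the reactant at its lowest located minimum at B3LYP-D3(BJ)/def2-SVP in the gas phase that comes to 13.2 kcal/mol. The first single point on the same saddle point yields a barrier in electronic energy above the reactant at its lowest located minimum at B3LYP/6-31G(d)//B3LYP-D3(BJ)/def2-SVP in the gas phase that comes to 13.7 kcal/mol. The second single point, with another functional and another basis set, yields a barrier in electronic energy above the reactant at its lowest located minimum at PBE0-D3(BJ)/def2-TZVP//B3LYP-D3(BJ)/def2-SVP in the gas phase that comes to 16.9 kcal/mol. The third gives a barrier in electronic energy above the reactant at its lowest located minimum at M06-2X/def2-TZVP//B3LYP-D3(BJ)/def2-SVP in the gas phase that comes to 22.3 kcal/mol.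

Now the two ends of the step, taken at the same levels and in the same sequence. For the optimised minima, the calculation arrives at a reaction energy of -20.1 kcal/mol in electronic energy between the separate, relaxed molecules of the two sides at B3LYP-D3(BJ)/def2-SVP in the gas phase. The first single point on these minima comes to a reaction energy of -28.7 kcal/mol in electronic energy between the separate, relaxed molecules of the two sides at B3LYP/6-31G(d)//B3LYP-D3(BJ)/def2-SVP in the gas phase. Next stands a reaction energy of -18.0 kcal/mol in electronic energy between the separate, relaxed molecules of the two sides at PBE0-D3(BJ)/def2-TZVP//B3LYP-D3(BJ)/def2-SVP in the gas phase. The third entry is a reaction energy of -20.3 kcal/mol in electronic energy between the separate, relaxed molecules of the two sides at M06-2X/def2-TZVP//B3LYP-D3(BJ)/def2-SVP in the gas phase.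

That leaves the distance between each single point and the barrier of the optimisation. Starting with the first pair, in electronic energy in the gas phase, the change from B3LYP-D3(BJ)/def2-SVP to B3LYP/6-31G(d)//B3LYP-D3(BJ)/def2-SVP moves the barrier, counted from the reactant at its lowest located minimum, by 0.5 kcal/mol, which counts as about the same. For the next pair, in electronic energy in the gas phase, the change from B3LYP-D3(BJ)/def2-SVP to PBE0-D3(BJ)/def2-TZVP//B3LYP-D3(BJ)/def2-SVP raises the barrier, counted from the reactant at its lowest located minimum, by 3.7 kcal/mol. And for the third pair, in electronic energy in the gas phase, the change from B3LYP-D3(BJ)/def2-SVP to M06-2X/def2-TZVP//B3LYP-D3(BJ)/def2-SVP raises the barrier, counted from the reactant at its lowest located minimum, by 9.1 kcal/mol.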